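A: This step joins two alkenes. Which bonds change in it, and how far does its barrier depend on the calculation behind it?

B: Take it from the drawing, and begin with the groups on and next to the reacting atoms: `C[C:9](C)=[CH2:5].N[C:1](=[CH2:4])[CH3:7]>>C[C:9](C)([CH2:4][C:1](N)=[CH2:7])[CH3:5]`. C9 carries two methyl groups, C1 carries an amino group, and C7, next to C1, is a methyl carbon that holds H7. The bonds that change in this step: a carbon-carbon bond forms, a carbon-hydrogen bond forms, a carbon-hydrogen bond breaks, a carbon-carbon single bond becomes a double bond and two carbon-carbon double bonds become single bonds; the members of its class, steps that start from two molecules, drawn from a public data set and recomputed here, share this pattern. Membership goes by the changing bonds and by which of them share an atom, not by what else the molecules bear; the largest member has 10 non-hydrogen atoms.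

The molecule with C9 is a terminal alkene, with the methylene end C5 double-bonded to C9. The molecule with C1 is an enamine, with the methylene end C4 double-bonded to C1. The two molecules are joined at C4 and C9: C9-C4 forms. H7 passes from one molecule to the other: C7-H7 breaks and C5-H7 forms. At the saddle point the reacting atoms form a ring of six atoms. C9-C5 drops to a single bond, C4-C1 drops to a single bond, and C1-C7 rises to a double bond. In the product C5 is a methyl group on C9: C9 bears three methyl groups and the methylene C4, which links it to C1, and C1 bears the amino group and the methylene end C7.

On geometries from B3LYP-D3(BJ)/def2-SVP throughout: electronic energies in the gas phase, with barriers from the separated molecules. +0.8 kcal/mol: by so much this step's barrier moves from M06-2X/def2-TZVP, 37.6 kcal/mol, to ωB97M-V/def2-TZVP, 38.4 kcal/mol. That move has a median of +1.1 kcal/mol in its class (41 steps computed alike) and runs from +0.5 kcal/mol to +1.5 kcal/mol in eight of ten: this step lies inside that span. Take the barrier at M06-2X/def2-TZVP of a next step computed alike and add the median of its class; the barrier at ωB97M-V/def2-TZVP should lie within 0.6 kcal/mol of that: eight of ten or more of the counted steps lay inside. Two distances for this step: 0.8 kcal/mol between its barriers at M06-2X/def2-TZVP and at ωB97M-V/def2-TZVP as they stand, 0.3 kcal/mol once the median is added (38.7 kcal/mol): the latter is within the allowance. This step belongs to the 41 steps counted.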